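The diene `[CH2:6]=[CH:7]/[CH:3]=[CH:5]/C#N` carries a cyano group on C5 and ends in an unsubstituted methylene carbon, C6. In the alkene `CC(=O)/[CH:8]=[CH:2]/Cl`, C8 bears an acetyl group and C2 bears a chlorine atom. In the drawn reaction, `N#C/[CH:5]=[CH:3]/[CH:7]=[CH2:6].CC(=O)/[CH:8]=[CH:2]/Cl>>CC(=O)[C@@H:8]1[CH2:6][CH:7]=[CH:3][C@@H:5](C#N)[C@H:2]1Cl`, C6-C8 forms and C5-C2 forms. C6-C7, C3-C5 and C8-C2 each drop to a single bond, and C7-C3 rises to a double bond. The product `CC(=O)[C@@H]1CC=C[C@@H](C#N)[C@H]1Cl` is a cyclohexene in which the carbons bearing the cyano group, the chlorine and the acetyl group stand next to one another. The reacting atoms form a ring of six atoms at the transition state, which is exo and has the carbonyl of the acetyl group s-cis to the C8-C2 double bond.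

The forecaster reasoned that both partners are electron-poor, and that their donor-acceptor match would be weak. It therefore expected a barrier above that of a well-activated pair. For the reaction energy, the forecaster reasoned that two pi bonds are traded for two sigma bonds, so a strongly exothermic step was expected. It thought that part of the conjugation of the cyano and acetyl groups would be lost, and that this should take something off the energy released.

A statement of the barrier needs a convention: energies are given in electronic energy at ωB97M-V/def2-TZVP//B3LYP-D3(BJ)/def2-SVP in the gas phase, unless something else is named, and a barrier is counted from the separated molecules. For this saddle point the calculation gives a barrier in electronic energy above the separated molecules at ωB97M-V/def2-TZVP//B3LYP-D3(BJ)/def2-SVP in the gas phase that comes to 18.5 kcal/mol. The blind forecast of 27.5 kcal/mol for the barrier in electronic energy above the separated molecules at ωB97M-V/def2-TZVP//B3LYP-D3(BJ)/def2-SVP in the gas phase lies 9.0 kcal/mol over the calculated value. The product side is described by a -43.5 kcal/mol reaction energy in electronic energy between the separate, relaxed molecules of the two sides at ωB97M-V/def2-TZVP//B3LYP-D3(BJ)/def2-SVP in the gas phase. On that quantity, the blind forecast of -34.0 kcal/mol for the reaction energy in electronic energy between the separate, relaxed molecules of the two sides at ωB97M-V/def2-TZVP//B3LYP-D3(BJ)/def2-SVP in the gas phase lies 9.5 kcal/mol over the calculated value.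

The same saddle point can be quoted with other numbers: on the geometries optimised at B3LYP-D3(BJ)/def2-SVP, the saddle point's and those of the minima on both sides, the barrier in electronic energy above the separated molecules in the gas phase comes to 12.6 kcal/mol at B3LYP-D3(BJ)/def2-SVP, 18.7 kcal/mol at ωB97X-D/6-311+G(d,p), 20.9 kcal/mol at ωB97X-D/def2-TZVP and 18.5 kcal/mol at ωB97M-V/def2-TZVP. Against the level of the geometry, in electronic energy in the gas phase, the change from B3LYP-D3(BJ)/def2-SVP to ωB97X-D/6-311+G(d,p)//B3LYP-D3(BJ)/def2-SVP raises the barrier, counted from the separated molecules, by 6.1 kcal/mol. With the other basis set, in electronic energy in the gas phase, the change from B3LYP-D3(BJ)/def2-SVP to ωB97X-D/def2-TZVP//B3LYP-D3(BJ)/def2-SVP raises the barrier, counted from the separated molecules, by 8.3 kcal/mol.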